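I begin with the bond that forms and the bond that breaks. Here is the step: `[Pd+:4](<-[OH:3][B-:6]1(OCCO1)[c:2]1ccc(cc1)F)([c:1]1cc(C(=O)NC2CCCCCC2)c(=O)n(Cc2ccc(F)cc2)c1C)<-[P:5](C)(C(C)(C)C)C(C)(C)C>>[Pd:4]([c:2]1ccc(F)cc1)(<-[P:5](C(C)(C)C)(C(C)(C)C)C)([c:1]1cc(c(=O)n(c1C)Cc1ccc(cc1)F)C(NC1CCCCCC1)=O)<-[OH:3][B:6]1OCCO1` C2 leaves B6 for Pd4. In kind, the step is a transmetalation from boron to palladium. I read the metal first. Pd4 holds the pyridone ring through C1, the hydroxyl oxygen O3 and the phosphorus P5. P5 belongs to di-tert-butylmethylphosphine. B6 holds O3, the fluorophenyl ring through C2 and the oxygens of a glycol ring. The drawing leaves it out, but C2 bridges B6 and Pd4 from the start. OrbMol v2 (a neural network potential) yielded both geometries and energies.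

The forecaster pictured a square-planar palladium cation with P5 opposite C2 and C1 opposite O3, and reasoned that the tether through O3 already leaned the fluoroaryl ipso carbon on Pd4, leaving little reorganisation for a compact shift round the ring of Pd4, O3, B6 and C2. The forecaster took the boronate as a good carbon donor, its negative charge enriching the C2-B6 bond, and the cationic metal as a strong acceptor. Against that, the forecaster weighed the strongly donating phosphine opposite the incoming C2 and the tert-butyl groups crowding the neighbouring site, and settled on a modest barrier, low from the pre-contact but not negligible. As the bond moved, the forecaster saw boron turning into a neutral trigonal dioxaborolane helped by its ring oxygens, the gas-phase charge separation collapsing, and a strong metal-aryl bond replacing a boron-aryl one. O3 ending as a weak donor opposite the strongly donating C1 was the price, yet the forecaster still called the step clearly downhill. The forecaster placed the saddle fairly early to middle, with Pd4-C2 stretched but already near its final length and C2-B6 clearly extended.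

Now I check the calculation. The scale is gas-phase electronic energy, from the first minimum. The path climbs to a saddle point 10.1 kcal/mol above the start. The path started from a single initial conformer. For the barrier the forecast was 10.0 kcal/mol, 0.1 kcal/mol too low. Next I take the end of the step. The step ends 3.1 kcal/mol below its start. On end minus start the forecaster named -15.0 kcal/mol, which is 11.9 kcal/mol too low. I note a barrier of 13.2 kcal/mol for the way back as well. The potential was fitted to ωB97M-V/def2-TZVPD. Then I turn to the bonds in play. In the starting form Pd4-C2 is 2.36 Å, at the top of the barrier 2.15 Å, in the final form 2.04 Å. For the forming bond at the transition state the guess stood at 2.18 Å, 0.03 Å too long. In the starting form C2-B6 is 1.64 Å, at the top of the barrier 1.95 Å. The guess of 1.88 Å for the breaking bond at the transition state was 0.07 Å too short. I follow the rest of the frame. B6-O3 is 1.56 Å in the starting form, 1.47 Å at the top of the barrier and 1.39 Å in the final form. Pd4-O3 is 2.12 Å in the starting form and 2.16 Å at the top of the barrier. The angle C2-Pd4-O3 is 69° in the starting form, 78° at the top of the barrier and 88° in the final form. Pd4-P5 goes from 2.28 Å through 2.34 Å at the top of the barrier to 2.42 Å. Pd4-C1 is 2.00 Å at all three points. At the top of the barrier C2 stands opposite P5, and O3 opposite C1. No further arrangement of the groups round palladium was computed.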